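`Fc1cccc([C:7]([CH:5]=[C:6]=[O:2])=[O:3])c1.FC(F)(F)[CH:9]=[O:10]`

On the left, a fluorinated aryl ring sits on C7, which also carries the carbonyl oxygen O3. Next to C7 stands C5, the link to the ketene carbon C6, and C6 ends in O2. In the partner, a trifluoromethyl group sits on the aldehyde carbon C9, which is double-bonded to O10.

The step as drawn: `Fc1cccc([C:7]([CH:5]=[C:6]=[O:2])=[O:3])c1.FC(F)(F)[CH:9]=[O:10]>>Fc1cccc([C:7]2=[CH:5][C:6](=[O:2])[O:10][C@@H:9](C(F)(F)F)[O:3]2)c1`. The step drawn here, read from left to right, is a [4+2] cycloaddition of an alpha-oxoketene with a carbonyl compound to a 1,3-dioxin-4-one.

Two bonds form, O3-C9 and C6-O10. The drawn product has a six-membered ring. Around that ring the drawn bonds shift as well: C7-C5 rises to a double bond, while O3-C7, C5-C6 and C9-O10 each drop to a single bond.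

From the structures one would expect the ketene carbon C6 to be the most electrophilic site of the oxoketene. The in-plane lone pair of O10 should add to it with no twisting. The forecaster reasoned that the trifluoromethyl group would make C9 strongly electrophilic toward O3 but would also lower the nucleophilicity of O10. The forecaster judged the ketene carbon electron poor enough that O10 would reach C6 first. The forecaster concluded that C6-O10 would lead and that O3-C9 would trail. The forecaster argued that bonds growing in sequence would give a path in two stages through a single saddle. The transition state should lie at intermediate geometry, neither reactant-like nor product-like, and was thought to be central. The forecaster also reasoned that the addition would be facile, with a barrier to match above the complex of the partners.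

Now the path itself. What follows is electronic energy at B3LYP-D3(BJ)/def2-SVP in the gas phase wherever nothing else is named, with each barrier counted from the complex of the two partners. The charges are IAO charges and the bond orders are of Wiberg's kind, in the IAO basis. Take the two pairs of atoms that must join, O3 with C9 and C6 with O10: at 1% of the stretch of the path in which the bonds change the electronic energy at B3LYP-D3(BJ)/def2-SVP in the gas phase is 4.5 kcal/mol above the complex of the two partners, with O3-C9 at 2.29 Å (bond order 0.11), C6-O10 at 2.52 Å (0.04).

Where does the transition state lie? The transition state comes at 41% of the stretch of the path in which the bonds change. The blind forecast that the transition state would be central does not hold: judged by how far the bond changes have come, the transition state is early.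

How high is that saddle point? The calculation finds a 6.7 kcal/mol barrier in electronic energy above the complex of the two partners at B3LYP-D3(BJ)/def2-SVP in the gas phase. On the same geometry, a second evaluation gives a 9.7 kcal/mol barrier in electronic energy above the complex of the two partners at ωB97M-V/def2-TZVP//B3LYP-D3(BJ)/def2-SVP in the gas phase. The blind forecast of 11.0 kcal/mol for the barrier in electronic energy above the complex of the two partners at B3LYP-D3(BJ)/def2-SVP in the gas phase was 4.3 kcal/mol too high.

As for the sequence of the two new bonds, the blind forecast that C6-O10 would change before O3-C9 along the path has the numbers leaning against it: they put O3-C9 ahead, though not by enough on every measure for a firm call. Then the shape of the whole path: the forecast that the path would run in two stages does not hold: the path has a single stage.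

Look again at O3-C9 and C6-O10: at 76% of the stretch of the path in which the bonds change the electronic energy at B3LYP-D3(BJ)/def2-SVP in the gas phase is 5.4 kcal/mol below the complex of the two partners, with O3-C9 at 1.61 Å (bond order 0.73), C6-O10 at 1.68 Å (0.63).

The point at 76% of that stretch is not the path's end: its energy stands 20.8 kcal/mol above the minimum at the product end of the path. The step has a reaction energy of -26.2 kcal/mol in electronic energy between the minima at the two ends of the path at B3LYP-D3(BJ)/def2-SVP in the gas phase.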